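The structures as drawn are `O=c1o[cH:8][cH:3][cH:4][cH:9]1.C1CC1[C:5]#[CH:1]>>O=C1O[C@@H:8]2[CH:3]=[CH:4][C@H:9]1[C:5](C1CC1)=[CH:1]2`. The pyrone is a six-membered ring of five carbons and one oxygen. In this ring, C8 stands next to the ring oxygen and C9 next to the carbonyl carbon, with C3 and C4 between them. The alkyne is terminal: C5 carries the cyclopropyl group and C1 carries a hydrogen. The new bonds are C9-C5 and C8-C1, so the drawing joins the substituted alkyne carbon to the pyrone carbon beside the carbonyl group, and the terminal alkyne carbon to the pyrone carbon beside the ring oxygen. C4-C3 rises to a double bond, while C9-C4 and C3-C8 each drop to a single bond. C5-C1 is a double bond in the product, and the ring ester group remains, now as a bridge between C8 and C9.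

The step drawn here, read from left to right, is a Diels-Alder reaction of a 2-pyrone with an alkyne.

How high is the barrier of this step? From which starting point is it counted, and how far does the number move when the starting point, the level or the medium changes? One saddle point can be quoted as several numbers, each correct for its own setting.

The setting, unless another is named: electronic energy, ωB97M-V/def2-TZVP//B3LYP-D3(BJ)/def2-SVP, the gas phase; a barrier is measured from the separated molecules. The step then has a barrier of 23.5 kcal/mol in electronic energy above the separated molecules at ωB97M-V/def2-TZVP//B3LYP-D3(BJ)/def2-SVP in the gas phase. The minimum at the reactant end of the path offers a second starting point, the complex that the two partners form. From there, the same saddle point has a barrier of 28.7 kcal/mol in electronic energy above the complex of the two partners at ωB97M-V/def2-TZVP//B3LYP-D3(BJ)/def2-SVP in the gas phase. How far apart do the two zeros lie at the level that supplied the geometries? Counted from the complex of the two partners the barrier in electronic energy at B3LYP-D3(BJ)/def2-SVP in the gas phase is 6.8 kcal/mol higher than counted from the separated molecules. One caution: in a basis of this size each partner borrows the other's basis functions once the two are close, which lowers the complex and the transition state by a few kcal/mol against the separated molecules (basis-set superposition).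

Now the starting point is held at the separated molecules and the geometries stay as they are, while the level of the energy changes. What does each level give? The barrier in electronic energy above the separated molecules in the gas phase, always with the saddle point and the minima on both sides as optimised at B3LYP-D3(BJ)/def2-SVP, comes to 19.6 kcal/mol at B3LYP-D3(BJ)/def2-SVP, 24.7 kcal/mol at ωB97X-D/6-311+G(d,p), 25.9 kcal/mol at ωB97X-D/def2-TZVP and 23.5 kcal/mol at ωB97M-V/def2-TZVP. Each of the two remaining comparisons takes the level of the geometries as its reference. Set against B3LYP-D3(BJ)/def2-SVP, ωB97X-D/6-311+G(d,p)//B3LYP-D3(BJ)/def2-SVP raises the barrier, counted from the separated molecules, by 5.1 kcal/mol, both in electronic energy in the gas phase. In the same way, set against B3LYP-D3(BJ)/def2-SVP, ωB97X-D/def2-TZVP//B3LYP-D3(BJ)/def2-SVP raises the barrier, counted from the separated molecules, by 6.3 kcal/mol, both in electronic energy in the gas phase.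

The medium is the last setting to vary, and three continuum treatments are at hand. Going from the gas phase to the SMD (solvation model based on density) continuum model of acetonitrile at B3LYP-D3(BJ)/def2-SVP, in electronic energy, moves the barrier, counted from the separated molecules, by 0.9 kcal/mol, which counts as about the same. For the second treatment, going from the gas phase to a conductor-like polarizable continuum model of toluene at B3LYP-D3(BJ)/def2-SVP, in electronic energy, moves the barrier, counted from the separated molecules, by 0.6 kcal/mol, which counts as about the same. For the third, going from the gas phase to the SMD (solvation model based on density) continuum model of toluene at B3LYP-D3(BJ)/def2-SVP, in electronic energy, moves the barrier, counted from the separated molecules, by 0.7 kcal/mol, which counts as about the same.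

Where does the step lead? The path closes with a -29.3 kcal/mol reaction energy in electronic energy between the minima at the two ends of the path at B3LYP-D3(BJ)/def2-SVP in the gas phase. The reaction has a -33.4 kcal/mol reaction energy in electronic energy between the minima at the two ends of the path at ωB97M-V/def2-TZVP//B3LYP-D3(BJ)/def2-SVP in the gas phase.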